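The groups on the reacting atoms can be read from the reaction as drawn, `[H]/N=[CH:9]\[N:6](C)C=C.N=[CH2:4]>>[H]/N=[CH:4]\[CH:9]=N/[H].C=C[NH:6]C`. The steps classed with this one are steps that start from two molecules, taken from a public data set and computed anew; they share one pattern of bonds with it: a carbon-carbon bond forms, a hydrogen-nitrogen bond forms, a carbon-hydrogen bond breaks and a carbon-nitrogen bond breaks. For the class it counts which bonds change and which of them share an atom, nothing else in the molecules; no member has more than 10 non-hydrogen atoms. One reactant, `[H]/N=[CH:9]\[N:6](C)C=C`, is an amidine: C9 bears one hydrogen, a double bond to an imine nitrogen that carries its own hydrogen, and a single bond to N6. N6 is the amine nitrogen of that amidine, and beyond C9 it bears a methyl group and a vinyl group. The partner, `[CH2:4]=N`, is methanimine: C4 bears two hydrogens, one of them H4, and a double bond to a nitrogen with one hydrogen. Four bonds change. C4-C9 forms and N6-C9 breaks, so C9 exchanges its substituent N6 for the carbon C4. H4-C4 breaks and N6-H4 forms, which carries H4 from C4 to N6. At the saddle point C4, C9, N6 and H4 form a ring of four atoms. New in the products are the C4-C9 bond, which links two imine carbons in the diimine `[H]/N=[CH:4]\[CH:9]=N/[H]`, and the N6-H4 bond of the amine `C=CNC`, whose nitrogen now bears hydrogen, methyl and vinyl. The geometries come from B3LYP-D3(BJ)/def2-SVP; the barriers, electronic energies in the gas phase, count from the separated molecules. This step's barrier reads 85.6 kcal/mol at B3LYP/def2-SVP and 79.8 kcal/mol at B3LYP-D3(BJ)/def2-SVP, a move by -5.8 kcal/mol. Of its class 130 steps are computed alike: for them that move has a median of -6.1 kcal/mol, and eight of ten lie between -7.7 kcal/mol and -4.8 kcal/mol: this step lies inside that span. For a next step computed alike expect the barrier at B3LYP-D3(BJ)/def2-SVP within 1.6 kcal/mol of its barrier at B3LYP/def2-SVP plus the class's median: it held in eight of ten or more of these steps. This step's own barriers, 85.6 kcal/mol at B3LYP/def2-SVP and 79.8 kcal/mol at B3LYP-D3(BJ)/def2-SVP, differ by 5.8 kcal/mol; once the median is added the distance is 0.3 kcal/mol (the sum: 79.5 kcal/mol): within the allowance. The 130 steps counted include this step.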